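Read the groups off the drawing with me: `c1ccc(cc1)CC/[CH:4]=[CH:9]/C(=O)c1c(cccc1)C.[CH:1]1[CH:3]=[CH:5]C[CH:7]=1.c1ccccc1Nc1c(=O)c(=O)c1Nc1ccccc1>>c1cc(ccc1)CC[C@H:4]1[C@H:9](C(=O)c2ccccc2C)[C@@H:5]2C[C@H:7]1[CH:1]=[CH:3]2.c1c(cccc1)Nc1c(Nc2ccccc2)c(=O)c1=O`. C9 carries the carbonyl group, and behind that group sits a benzene ring with a methyl group on it. C4 carries a two-carbon chain that ends in a phenyl ring. On the other partner, C7 and C5 are both bonded to the ring's methylene carbon. And the diphenylsquaramide? It stands unchanged on both sides of the arrow, with its two carbonyl groups and its two anilino groups.

In kind, the step is a Diels-Alder reaction of an unsaturated carbonyl compound with a squaramide beside it.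

What has to change, then? C4-C7 forms, and C9-C5 forms. C9-C4 falls to a single bond, C7-C1 drops to a single bond, C3-C5 turns into a single bond, and C1-C3 turns into a double bond. You can see that C4 and C9 carry different groups, and that C7 and C5 sit in one symmetric-looking ring as drawn. So ask this: do C4-C7 and C9-C5 look alike at the saddle point? Which of them is longer there? Both geometries and energies were obtained with the neural network potential OrbMol v2. The potential was built to copy ωB97M-V/def2-TZVPD. A small network trained on related steps at the potential's target DFT level corrected both geometries and energies.

C9-C5 at the saddle point, 2.43 Å, is longer than C4-C7, 2.06 Å. For scale, the product has a C4-C7 distance of 1.56 Å in the path's last minimum and a C9-C5 distance of 1.59 Å in the path's last minimum.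

Now turn from distances to bonding, and note that GFN2-xTB supplied the bond orders, of Wiberg's kind. What do the new bonds look like at the saddle point? The calculation yields a bond order of 0.40 for C4-C7 at the saddle point and a bond order of 0.20 for C9-C5. And the bonds of the substrate and the cyclopentadiene? The alkene of the substrate stands at a bond order of 1.41 for C9-C4. The ring of the cyclopentadiene shows a bond order of 1.41 for C7-C1, a bond order of 1.53 for C3-C5 and a bond order of 1.38 for C1-C3.

That leaves the energies. One note on the convention: the zero is the minimum at the start of the path, in gas-phase electronic energy; at the reactant end the molecules lie together as a single complex. How high is the climb? The computed answer is a barrier of 15.6 kcal/mol. And where does the step come out? You get a -21.7 kcal/mol reaction energy from start to end of the path, with the products still together as one complex. Just one starting arrangement and conformer of the partners was followed. A hydrogen bond that is not drawn joins a hydrogen on nitrogen of the diphenylsquaramide to a carbonyl oxygen (two bonds from C9) at all three points. Not drawn is a hydrogen bond at all three points, from another hydrogen on nitrogen of the diphenylsquaramide to a carbonyl oxygen (two bonds from C9). The carbonyl group on the alkene lies away from the diene (exo), and the other approach is not told here.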